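Which bonds have to be made and broken in `Fc1ccccc1[C:5]#[N+:7][CH-:2][C:10]1=[C:8]([CH3:4])CCC1>>Fc1ccccc1/[CH:5]=[N:7]/[CH:2]=[C:10]1/CCC[C:8]1=[CH2:4]`?

H4-C5 has to form and H4-C4 has to break; these are the two bonds drawn as made and lost. The step drawn here, read from left to right, is a [1,6] shift of hydrogen from a methyl group, cis to the dipole on the far carbon of the vinyl group, to the nitrile carbon of a C-vinyl nitrile ylide, giving a 2-azatriene.

Start on the left. The molecule there is neutral overall and carries two formal charges, positive on N7 and negative on C2. Its chain runs from C5 through N7 and C2 to C10, and C10 is a member of a five-membered carbon ring. C5 bears a fluorophenyl ring, whose fluorine stands on the ring carbon next to the one bonded to C5. A triple bond joins C5 to N7. In the five-membered ring, C10 and C8 are the double-bonded pair, and C8 carries C4, the methyl carbon that holds H4.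

Now read the right side. The molecule there has no formal charges, and from C5 to C4 its double and single bonds alternate. C5 is joined to N7 by a double bond. C10-C2 rises to a double bond, which stands outside the ring. C8-C10 drops to a single bond. C4-C8 rises to a double bond, and C4 has become a methylene end on the ring, with two hydrogens left to it.

Each reaction energy is the difference between the reactant and the product, each at its lowest located minimum: what the product side has, less what the reactant side has; energies, geometries and harmonic frequencies alike come from B3LYP-D3(BJ)/def2-SVP, gas phase; the class is one in which one molecule becomes another; free energies are for ideal gases at 298.15 K, each species at 1 atm; the entropy term of a correction is minus that temperature times the change of entropy, so a loss of entropy gives it a plus sign. This step has an electronic reaction energy of -21.9 kcal/mol; in free energy it stands at -20.6 kcal/mol: a correction of +1.3 kcal/mol. The entropy term alone comes to +0.8 kcal/mol: as many molecules leave as entered, and what changes is mostly vibration; the rest of the correction, +0.5 kcal/mol, is zero-point energy and thermal enthalpy. Leaving the class aside and counting all 17,607 computed steps in which one molecule becomes another, none larger than 26 non-hydrogen atoms, +0.1 kcal/mol is the median correction, and from -1.6 kcal/mol to +3.1 kcal/mol lie four in five; for any such step of a class not counted here the rule by the count of molecules lets the electronic reaction energy stand as the estimate; margin 3.0 kcal/mol. +2.2 kcal/mol is the median correction of 166 counted steps of this one class; four in five of them lie from +1.3 kcal/mol to +3.2 kcal/mol; this step lies at the lower end of that range. The class's rule gives a further step's reaction energy in free energy as its electronic reaction energy plus 2.2 kcal/mol, and its margin is 1.0 kcal/mol, the greatest distance from the median inside that range; at least four in five of the counted steps lie within it; both margins are on the correction between the two kinds of energy, neither on the level's own error. Here the rule by the count of molecules leaves -21.9 kcal/mol as it stands, and the calculation gives -20.6 kcal/mol: a gap of 1.3 kcal/mol, inside that rule's margin of 3.0 kcal/mol. By the class's median, -21.9 kcal/mol plus 2.2 kcal/mol, the estimate for this step is -19.7 kcal/mol: a gap of 0.9 kcal/mol to the computed -20.6 kcal/mol, inside the class's margin of 1.0 kcal/mol; of the two the class's rule lands nearer.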